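Notes for later, one step: `C[C:2](=O)[O:7]/[CH:4]=[N:9]/c1cccc([N+](=O)[O-])c1>>C[C:2](=O)[N:9](c1cccc([N+](=O)[O-])c1)[CH:4]=[O:7]`. As drawn, from left to right, this step is a Mumm rearrangement. N9-C2 has to be made and O7-C2 has to be broken. C2 is the carbonyl carbon of an acetyl group, with a methyl group as its other carbon neighbour. The reactant is a chain on a benzene ring, and read from the acetyl end it runs C2, O7, C4, N9, ring. C4 carries one hydrogen, a single bond to O7 and a double bond to N9. In the reactant, N9 has two partners, C4 and a ring carbon. The ring has a nitro group meta to N9, and that group holds the formal charges of the molecule, plus on its nitrogen and minus on one of its oxygens. O7 and N9 are both bonded to C4, so the acetyl group shifts between two neighbours of the same carbon. C2 passes from O7 to N9. The product is an isomer of the reactant, and it is an imide: N9 has three partners, namely the acetyl carbon C2, the formyl carbon C4 and the ring carbon. C4-O7 rises to a double bond. C4-N9 drops to a single bond. C4 keeps its hydrogen and is now an aldehyde-type carbon on nitrogen. O7 ends as a carbonyl oxygen with C4 as its one partner.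

By reaction energy is meant the difference between the reactant and the product, each at its lowest located minimum; electronic energies in the gas phase are used throughout; both levels are run on one set of geometries, from B3LYP-D3(BJ)/def2-SVP. The reaction energy of this step is -12.5 kcal/mol at B3LYP-D3(BJ)/def2-SVP, -10.7 kcal/mol at B3LYP-D3(BJ)/def2-TZVP; that is a shift of +1.8 kcal/mol. Over 147 counted steps of this class, the same change of level shifts the reaction energy by +2.1 kcal/mol in the median, by +1.2 kcal/mol to +2.8 kcal/mol in eight of ten; this step is among those counted and lies inside that span. Given a further step of the class, add 2.1 kcal/mol to its reaction energy at B3LYP-D3(BJ)/def2-SVP to estimate the one at B3LYP-D3(BJ)/def2-TZVP, allowing 0.9 kcal/mol, as far as that span reaches from the median; that margin is on the change of level alone. This step by the rule: -12.5 kcal/mol plus 2.1 kcal/mol comes to -10.4 kcal/mol, where B3LYP-D3(BJ)/def2-TZVP gives -10.7 kcal/mol, 0.3 kcal/mol away, inside the margin.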